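In the reactant `C[Si](C)(C)O[C:3]([CH2:5][O:2][CH:1]=[CH2:6])=[CH2:9]` an ether oxygen, O2, joins a vinyl group (C1 and its terminal methylene C6) to the methylene C5. C5 is bonded to C3, which carries the trimethylsilyloxy group and a double bond to the methylene C9. The drawn product `C[Si](C)(C)O[C:3](=[CH2:5])[CH2:9][CH2:6][CH:1]=[O:2]` requires that C6-C9 forms and that O2-C5 breaks. C1-O2 rises to a double bond, as does C5-C3, while C6-C1 drops to a single bond and C3-C9 does likewise. The reacting atoms form a ring of six atoms at the transition state, in a chair shape.

The forecaster reasoned that the silyloxy group on C3 should stabilise positive character developing on the allyl part as the carbon-oxygen bond loosens, but was probably mistaken, since C3 is the middle carbon of the allyl unit and such charge falls mainly on the ends, C5 and C9. It expected a barrier somewhat below that of an unsubstituted allyl vinyl ether. For the energy balance the forecaster argued that exchanging an enol ether double bond for a carbonyl group should be strongly favourable, and that the silyl enol ether unit would be retained on both sides.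

On conventions: what follows is electronic energy at ωB97M-V/def2-TZVP on geometries from B3LYP-D3(BJ)/def2-SVP in the gas phase wherever nothing else is named, with each barrier counted from the reactant at its lowest located minimum. For the chair saddle point the calculation finds a barrier in electronic energy above the reactant at its lowest located minimum at ωB97M-V/def2-TZVP//B3LYP-D3(BJ)/def2-SVP in the gas phase that comes to 35.1 kcal/mol. The blind forecast of 25.0 kcal/mol for the barrier in electronic energy above the reactant at its lowest located minimum at ωB97M-V/def2-TZVP//B3LYP-D3(BJ)/def2-SVP in the gas phase came out 10.1 kcal/mol too low. Regarding the balance between the two sides, the blind forecast of -18.0 kcal/mol for the reaction energy in electronic energy between the separate, relaxed molecules of the two sides at ωB97M-V/def2-TZVP//B3LYP-D3(BJ)/def2-SVP in the gas phase came out 2.2 kcal/mol too high.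

The same saddle point can be quoted in other kinds of energy. As the opening correction, going from electronic energy to electronic energy with zero-point energy at B3LYP-D3(BJ)/def2-SVP in the gas phase lowers the barrier, counted from the reactant at its lowest located minimum, by 1.1 kcal/mol. With thermal terms included, going from electronic energy to enthalpy at B3LYP-D3(BJ)/def2-SVP in the gas phase lowers the barrier, counted from the reactant at its lowest located minimum, by 1.8 kcal/mol. Once the entropy term enters, going from electronic energy to free energy (harmonic, 1 atm) at B3LYP-D3(BJ)/def2-SVP in the gas phase moves the barrier, counted from the reactant at its lowest located minimum, by 0.6 kcal/mol, which counts as about the same. In the treatment of low modes after Grimme, the entropy of each vibration is placed between that of a harmonic oscillator and that of a free rotor, closer to the rotor the softer the vibration, while zero-point energy and enthalpy remain harmonic. Under that treatment, going from electronic energy to free energy (low modes after Grimme, 1 atm) at B3LYP-D3(BJ)/def2-SVP in the gas phase moves the barrier, counted from the reactant at its lowest located minimum, by 0.0 kcal/mol, which counts as about the same. What remains is the standard state, and here the computed result is a barrier in free energy (harmonic, 1 M) above the reactant at its lowest located minimum at ωB97M-V/def2-TZVP//B3LYP-D3(BJ)/def2-SVP in the gas phase that comes to 35.7 kcal/mol.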